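In `c1ccc([N-:6][N+:4]#[CH:2])cc1.N#CC[N:8]=[CH2:1]>>N#CC[N:8]1[CH:2]=[N:4][N:6](c2ccccc2)[CH2:1]1` two bonds have to be made, C2-N8 and N6-C1; what is given up is multiple-bond order alone: N8-C1 drops to a single bond, and C2-N4 is drawn triple on the left and double on the right. As drawn, from left to right, this step is a 1,3-dipolar cycloaddition of a nitrile imine to an imine. On the left, `[CH:2]#[N+:4][N-:6]c1ccccc1` carries its formal charges on a three-atom chain: N4 has the plus charge, N6 the minus charge, and C2 is the carbon end of the chain. A phenyl group stands on N6 and one hydrogen on C2. The other molecule, `[CH2:1]=[N:8]CC#N`, has a methylene end at C1 and a cyanomethyl group on N8, a methylene link that ends in the cyano group. The pairing is carbon to nitrogen at both new bonds: C2 with N8 and C1 with N6. The right side holds one molecule, `N#CC[N:8]1[CH:2]=[N:4][N:6](c2ccccc2)[CH2:1]1`, with a five-membered ring of C1, N8, C2, N4 and N6. N4 is the one ring atom that takes part in neither new bond. Both formal charges are gone from the drawing: N4 and N6 are neutral in the ring. The class is one in which two molecules become one; energies, geometries and harmonic frequencies alike come from B3LYP-D3(BJ)/def2-SVP, gas phase; a reaction energy here is the product side's energy less the reactant side's, taken between the separate, relaxed molecules of the two sides; free energies are for ideal gases at 298.15 K, each species at 1 atm. A correction of +18.2 kcal/mol leads from this step's reaction energy of -60.4 kcal/mol in electronic energy to -42.2 kcal/mol in free energy. By itself the entropy term is +13.8 kcal/mol: of two molecules' translation and rotation only one molecule's is left in the product; the remaining +4.4 kcal/mol of the correction comes from zero-point energy and thermal enthalpy. Over 22,021 computed steps of every class in which two molecules become one (up to 28 non-hydrogen atoms), the corrections have their median at +18.1 kcal/mol; +16.1 kcal/mol to +19.7 kcal/mol holds four in five; without a class to go by, the estimate is the electronic reaction energy plus 18.1 kcal/mol, give or take 2.0 kcal/mol. The margin is too narrow for some kinds of joining, though, whose correction is only about 15 kcal/mol. In this one class 49 steps are counted: median correction +19.2 kcal/mol, four fifths of them between +18.1 kcal/mol and +20.5 kcal/mol; the step told here stands inside that range. The finer rule puts the reaction energy in free energy of a further step of the class at its electronic reaction energy plus 19.2 kcal/mol, margin 1.3 kcal/mol, as far as that range reaches from the median; the two margins come from how far the corrections scatter; the error of the level itself is in neither. Worked on this step, the rule by the count of molecules gives -42.3 kcal/mol; computed: -42.2 kcal/mol; 0.1 kcal/mol apart, inside the count's margin of 2.0 kcal/mol. Worked with the class's median, -60.4 kcal/mol plus 19.2 kcal/mol comes to -41.2 kcal/mol, 1.0 kcal/mol from the computed -42.2 kcal/mol, inside the class's margin of 1.3 kcal/mol; of the two the rule by the count of molecules lands nearer.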